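The reaction `CS[CH:9]=[C:2]=O.C1CO[CH:4]=[CH:6]C1>>CS[C@@H:9]1[C:2](=O)[C@H:4]2OCCC[C@@H:6]12` asks for two new bonds, C9-C6 and C2-C4, and the double bonds C9-C2 and C4-C6 each end as single bonds. As drawn, from left to right, this step is a [2+2] cycloaddition of a ketene with an alkene to a cyclobutanone. The ketene is `CS[CH:9]=[C:2]=O`. Its chain runs from a methyl group to sulfur, from sulfur to C9, and from C9 by a double bond to C2, which carries a doubly bonded oxygen. C9 bears one hydrogen besides the sulfur, and C2 bears no hydrogen. The alkene is `[CH:6]1=[CH:4]OCCC1`, a six-membered ring of five carbons and one oxygen. Its one double bond is C4-C6. C4 bears one hydrogen and the ring oxygen; C6 bears one hydrogen and a ring methylene group. Three methylene groups in a row link C6 back to the ring oxygen, so the two alkene carbons carry different neighbours: oxygen at C4, carbon at C6. The new bonds pair the atoms in one particular way. C9, the ketene carbon with the sulfur, is joined to C6, and C2, the ketene carbon with the oxygen, is joined to C4, the alkene carbon with the ring oxygen. No atom leaves and no hydrogen moves, so the product holds every atom of both reactants. That product, `CS[C@@H:9]1[C:2](=O)[C@H:4]2OCCC[C@H:6]21`, has a new four-membered ring of C9, C2, C4 and C6, fused to the six-membered ring through C4-C6. C2 is now a ketone carbon within the new ring, and C9, C4 and C6 are drawn as three stereocentres, each with one hydrogen. Counted from the separated molecules: electronic energies, gas phase, geometries from B3LYP-D3(BJ)/def2-SVP throughout. This step's barrier reads 19.7 kcal/mol at B3LYP-D3(BJ)/def2-SVP and 27.4 kcal/mol at ωB97M-V/def2-TZVP, a move by +7.7 kcal/mol. Of its class 87 steps are computed alike: for them that move has a median of +5.5 kcal/mol, and eight of ten lie between +4.8 kcal/mol and +6.7 kcal/mol: this step lies over the upper end of that span. What to allow for on a next step of this class computed alike: 1.2 kcal/mol around the barrier at B3LYP-D3(BJ)/def2-SVP with the class's median added, as in eight of ten or more of these steps. This step's own sum, 25.2 kcal/mol, misses its barrier at ωB97M-V/def2-TZVP by 2.2 kcal/mol: more than the allowance; with nothing added the two barriers lie 7.7 kcal/mol apart; this step is itself among the 87 steps counted.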